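What can be read off the drawings alone? In `[H]/N=[C:7](\C)[OH:9]`, C7 carries a methyl group, a double bond to an imine nitrogen, and the hydroxyl oxygen O9. In `C=[CH:4]N`, C4 carries an amino group, the hydrogen H4, and a double bond to a terminal methylene carbon. The products are `[H]/N=[C:7](\C)[C:4](=C)N` and `[OH2:9]`. C7-C4 forms and O9-H4 forms. C4-H4 breaks and C7-O9 breaks. The four reacting atoms make a ring of four at the transition state.

What would one guess without a computer? The forecaster reasoned that a small ring and the cleavage of a strong vinylic bond to hydrogen should make the barrier high. It thought that the electrophilic carbon of the imine unit and the amino group on the other carbon could help somewhat. The forecaster judged that the amino group's help should be limited, since it thought the nucleophilic site of the enamine to be the terminal carbon. For the hydrogen, the forecaster expected a position roughly between its two partners, because it assumed the two sides to be close in energy. The forecaster concluded that the breaking bond to carbon should be marginally further along than the forming bond to oxygen.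

The RGD1 data set reports no path followed from this saddle point at a DFT level; it assigned the saddle point to this reaction with a trained classifier. The saddle point and the energies are the set's: electronic energies at B3LYP-D3/TZVP in the gas phase, each side as the set optimised it, each molecule on its own. Ours, at B3LYP-D3(BJ)/def2-SVP on the set's geometries, are the bond orders (Wiberg, IAO basis) and the IAO charges.

Where does the hydrogen sit? The optimised saddle point has C4-H4 measuring 1.48 Å at the transition state and O9-H4 measuring 1.16 Å. For the carbon side: the forecast of 1.40 Å for C4-H4 came out 0.08 Å too short, which counts as a hit. The forecast of 1.24 Å for O9-H4 came out 0.08 Å too long, which counts as a hit.

How far apart are the heavy atoms? The same structure shows C7-C4 measuring 2.02 Å and C7-O9 measuring 1.64 Å.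

Lengths alone do not say how far a bond has changed; what do the bond orders say? On the two bonds to hydrogen: C4-H4 has made 69% of its change in bond order, and O9-H4 has made 54% of its change in bond order. Between these two, the blind forecast that C4-H4 would be further along than O9-H4 at the transition state has the numbers leaning in its favour: the bond orders put C4-H4 ahead, though the lead is not wide enough on every measure for a firm call. The two bonds at C7 come next: C7-C4 and C7-O9 are about equally far along at the transition state. Against the bond from carbon to hydrogen, at the transition state, C4-H4 is further along than C7-O9.

Which side does the saddle point look like? On average the four forming and breaking bonds stand at 52% of their change in bond order at the transition state, and the transition state is central.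

How high is the climb? The calculation finds a 79.5 kcal/mol barrier above the separate reactants. As to that height, the blind forecast of 70.0 kcal/mol for the barrier came out 9.5 kcal/mol too low. How do the two sides compare? The balance comes out as a 3.7 kcal/mol reaction energy. For the way back there is a 75.7 kcal/mol reverse barrier above the separate products.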